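`[CH:3]#[N+:4][O-:1].CC[C:7](C(F)F)=[O:5]`

The two reactions differ in one group, the one on C3: a hydrogen atom in the hydrogen member, a methyl group in the methyl member. The hydrogen member is drawn as `[CH:3]#[N+:4][O-:1].CC[C:7](C(F)F)=[O:5]>>CC[C@:7]1(C(F)F)[O:1][N:4]=[CH:3][O:5]1`. The methyl member starts from `CC#[N+][O-]` and the same partner, `CCC(=O)C(F)F`, and ends as `CC[C@@]1(C(F)F)ON=C(C)O1`.

Where does that group sit relative to the reacting atoms? In both reactions C3-O5 forms and O1-C7 forms, C3-N4 drops from a triple to a double bond, and O5-C7 drops to a single bond. C3 gains a bond, and the varied group stands directly on it. The new ring holds C3, N4, O1, C7 and O5, five atoms. Two questions stay open. What happens to the barrier when hydrogen gives way to methyl? And what happens at each new bond?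

How high is the barrier in each member? Unless something else is named, barriers are counted from the separated molecules and given in electronic energy, in the gas phase, at ωB97M-V/def2-TZVP//B3LYP-D3(BJ)/def2-SVP. In the calculation, from the hydrogen member to the methyl member the barrier in electronic energy above the separated molecules at ωB97M-V/def2-TZVP//B3LYP-D3(BJ)/def2-SVP in the gas phase goes down by 5.2 kcal/mol, from 13.5 kcal/mol to 8.3 kcal/mol. In the geometry calculations themselves, the barrier in electronic energy above the separated molecules at B3LYP-D3(BJ)/def2-SVP in the gas phase for the hydrogen member, 11.3 kcal/mol, is higher than that for the methyl member, 6.7 kcal/mol.

What does the transition state look like at the atom that carries the group? The bond to ask about there is C3-O5. C3-O5 at the transition state of the methyl member, 1.99 Å, is longer than that bond at the transition state of the hydrogen member, 1.95 Å.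

And the other new bond, O1-C7, which joins the oxygen end of the one molecule to C7 of the other? O1-C7 at the transition state of the methyl member, 2.08 Å, is shorter than that bond at the transition state of the hydrogen member, 2.14 Å.

How do the two new bonds compare within each member? C3-O5 at the transition state of the hydrogen member, 1.95 Å, is shorter than O1-C7, 2.14 Å. For the other member, O1-C7 at the transition state of the methyl member, 2.08 Å, is longer than C3-O5, 1.99 Å.

By bond order is meant the Wiberg bond order in the IAO basis, at B3LYP-D3(BJ)/def2-SVP. How far has each new bond come at the transition state? At the transition state of the hydrogen member, C3-O5 and O1-C7 are about equally far along. Side by side, the two members are about the same in the share of its change in bond order that C3-O5 has made and the share of its change in bond order that O1-C7 has made, all at the transition state. As for the position along the path, the transition state is early in both members.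

Where does each step end? The reaction energy in electronic energy between the separate, relaxed molecules of the two sides at ωB97M-V/def2-TZVP//B3LYP-D3(BJ)/def2-SVP in the gas phase for the methyl member, -43.0 kcal/mol, is lower than that for the hydrogen member, -40.4 kcal/mol.

Does the O1-C7 distance at the transition state go along with the barrier here?

In this pair the lower barrier in electronic energy above the separated molecules at ωB97M-V/def2-TZVP//B3LYP-D3(BJ)/def2-SVP in the gas phase goes with the shorter O1-C7 distance at the transition state.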